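In the nitrone `C1C[N+:8]([O-:1])=[CH:2]C1` the oxygen O1 sits on the ring nitrogen N8. The reacting carbon C2 is joined to N8 by the double bond and carries one hydrogen and a ring methylene, all within a five-membered ring. In the alkyne `C1COC(C[C:9]#[CH:3])O1` the terminal carbon C3 carries a hydrogen, and C9 carries a methylene that links the triple bond to an acetal ring.

Each end of the nitrone can meet either end of the alkyne, and this gives a fork. The path called substituted carbon at carbon is drawn as `C1C[N+:8]([O-:1])=[CH:2]C1.C1COC(C[C:9]#[CH:3])O1>>C1C[N:8]2[O:1][CH:3]=[C:9](CC3OCCO3)[C@@H:2]2C1`. Here C2-C9 forms and O1-C3 forms. The path called substituted carbon at oxygen is drawn as `C1C[N+:8]([O-:1])=[CH:2]C1.C1COC(C[C:9]#[CH:3])O1>>C1C[N:8]2[O:1][C:9](CC3OCCO3)=[CH:3][C@@H:2]2C1`. Here C2-C3 forms and O1-C9 forms. C2-N8 drops to a single bond and C3-C9 drops from a triple to a double bond on both paths. Each product holds a new five-membered ring of N8, O1, C2 and the two alkyne carbons, fused to the original ring at N8 and C2. The arm stands next to C2 in `[CH:3]1=[C:9](CC2OCCO2)[C@@H:2]2CCC[N:8]2[O:1]1` and next to O1 in `C1=C(CC2OCCO2)ON2CCC[C@@H]12`.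

From the structures alone, the forecaster reasoned that the acetal would be too remote from the triple bond to conjugate with it or to withdraw electrons strongly. It reasoned that the alkyne would behave as an ordinary alkyl-substituted terminal alkyne with C3 as the end of larger orbital coefficient. The forecaster expected a poorer orbital match and a tight contact between the arm and the ring methylene if C2 had to bond to C9. Pairing C9 with the slim oxygen end would keep those two encumbered positions apart. The forecaster expected that the substituted carbon at oxygen path would have the lower barrier.

What follows is electronic energy at ωB97M-V/def2-TZVP on geometries from B3LYP-D3(BJ)/def2-SVP in the gas phase, with each barrier counted from the separated molecules, wherever nothing else is named. The blind forecast that the substituted carbon at oxygen path would have the lower barrier does not hold: the barrier in electronic energy above the separated molecules at ωB97M-V/def2-TZVP//B3LYP-D3(BJ)/def2-SVP in the gas phase on the substituted carbon at carbon path, 12.3 kcal/mol, and that on the substituted carbon at oxygen path, 11.9 kcal/mol, are about the same.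

Attention now turns to the two transition states, each with five reacting atoms in its ring. By bond order is meant the Wiberg bond order in the IAO basis, at B3LYP-D3(BJ)/def2-SVP. The optimised saddle point for the pairing of C2 with C9 has 2.24 Å for C2-C9 and 2.03 Å for O1-C3 at the transition state of the substituted carbon at carbon path, and at the transition state of the substituted carbon at carbon path, C2-C9 and O1-C3 are about equally far along. The alternative pairing of C2 with C3 comes to 2.15 Å for C2-C3 and 2.14 Å for O1-C9 at the transition state of the substituted carbon at oxygen path.

How far have the forming bonds come on each path? The mean share of their change in bond order that the two forming bonds have made at the transition state of the substituted carbon at carbon path, 32%, and that at the transition state of the substituted carbon at oxygen path, 32%, are about the same. On the balance between the two bonds of each pair, the synchronicity at the transition state of the substituted carbon at carbon path, 0.99, is larger than that at the transition state of the substituted carbon at oxygen path, 0.87. As for the position of these saddle points along the reaction, the transition state is early in both paths.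

The two barriers can now be set against each other directly: the barrier in electronic energy above the separated molecules at ωB97M-V/def2-TZVP//B3LYP-D3(BJ)/def2-SVP in the gas phase of the substituted carbon at oxygen path and that of the substituted carbon at carbon path lie 0.4 kcal/mol apart, which counts as about the same. The substituted carbon at oxygen path and the substituted carbon at carbon path lie too close to name a winner.

For the two fused products, the reaction energy in electronic energy between the separate, relaxed molecules of the two sides at ωB97M-V/def2-TZVP//B3LYP-D3(BJ)/def2-SVP in the gas phase on the substituted carbon at carbon path, -50.5 kcal/mol, and that on the substituted carbon at oxygen path, -51.0 kcal/mol, are about the same. The same two saddle points carry a second pair of barriers as well: the barrier in electronic energy above the separated molecules at B3LYP-D3(BJ)/def2-SVP in the gas phase on the substituted carbon at carbon path, 6.9 kcal/mol, is higher than that on the substituted carbon at oxygen path, 5.8 kcal/mol.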